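Which groups sit on or next to the reacting atoms can be read off the reaction as drawn: `CC(=O)[N-:2][N+:9](C)=[CH2:8].C[C:3](C#N)=[CH2:1]>>CC(=O)[N:2]1[N:9](C)[CH2:8][C@@:3](C)(C#N)[CH2:1]1`. The step drawn here, read from left to right, is a 1,3-dipolar cycloaddition of an azomethine imine to an alkene.

What does the azomethine imine bring? It is `[CH2:8]=[N+:9](C)[N-:2]C(C)=O`, and its reacting unit of three atoms runs from N2 through N9 to C8. N2 carries the negative formal charge and an acetyl group. N9 carries the positive formal charge and a methyl group. C8 is a methylene end, double-bonded to N9.

What does the alkene bring? It is `[CH2:1]=[C:3](C)C#N`. C1 is its methylene end, and C3 carries a methyl group and a cyano group.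

Which bonds change? C8-C3 forms, joining the methylene end of the azomethine imine to the alkene carbon that bears the cyano group. N2-C1 forms, joining the acetyl-bearing nitrogen to the methylene end of the alkene. C8-N9 drops to a single bond, and C3-C1 drops to a single bond.

What comes out? The product `CC(=O)[N:2]1[CH2:1][C@:3](C)(C#N)[CH2:8][N:9]1C` is neutral, with a ring of five atoms: N2, N9, C8, C3 and C1.

As its zero a barrier has the separated molecules; the level is B3LYP-D3(BJ)/def2-SVP throughout, and the kind of energy is electronic; the geometries are those optimised in the gas phase, and a solvent model enters by single-point energies on them. This step has a barrier of 5.2 kcal/mol in the gas phase and one of 5.9 kcal/mol in a conductor-like polarizable continuum model of acetonitrile; the shift with the change of medium is +0.7 kcal/mol. Taking the 221 counted steps of the class together, the shift of the barrier has +3.0 kcal/mol as its median and +1.4 kcal/mol to +5.1 kcal/mol as the span of eight in ten; this step is one of the counted; it lies below that span. Should a further step of the class come up, the class's rule gives that step's barrier in the conductor-like model of acetonitrile as the one in the gas phase plus 3.0 kcal/mol; the margin on that is 2.1 kcal/mol, the span's greatest distance from the median; the margin is on the shift alone, not on how true the continuum model is; more than half of the median shift is margin here (2.1 kcal/mol of 3.0 kcal/mol): the direction carries to a further step, the size much less so. Taking this step as the case, 5.2 kcal/mol plus 3.0 kcal/mol is 8.2 kcal/mol, while the conductor-like model of acetonitrile gives 5.9 kcal/mol, so that 2.3 kcal/mol lies between the two, outside the margin; without the 3.0 kcal/mol of the rule the gap is 0.7 kcal/mol, the smaller of the two: here the 3.0 kcal/mol takes the estimate further off. This step's numbers are for its exo transition state, which lies above the endo one.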